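The path opens at its reactant end, where every bond still stands as drawn on the left of `C[N:1]([SiH3:6])[C:8](C1CC1)=[O:4]>>C/[N:1]=[C:8](\C1CC1)[O:4][SiH3:6]`. The step drawn here, read from left to right, is a 1,3-shift of a silyl group from nitrogen to oxygen.

The molecule at this end, `C[N:1]([SiH3:6])[C:8](C1CC1)=[O:4]`, is a tertiary amide. Its carbonyl carbon, C8, holds a double bond to O4, a single bond to N1 and a cyclopropyl group. Its nitrogen, N1, carries three substituents: the carbonyl carbon C8, a methyl group and the silyl group. The silicon atom of that group, labelled Si6, bears three hydrogens, and Si6-N1 is its one bond to anything other than hydrogen. O4 is bonded to C8 alone. The atoms N1, C8 and O4 therefore make a chain of three, with Si6 attached at the nitrogen end and nothing further attached at the oxygen end.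

The molecule at the other end, `C/[N:1]=[C:8](\C1CC1)[O:4][SiH3:6]`, is a silyl imidate. It holds the same atoms as the amide, connected differently, so the two structures are isomers. Here Si6 is bonded to O4 and still bears its three hydrogens. O4 is bonded to both C8 and Si6. N1 now carries the methyl group and a double bond to C8, and C8 holds N1, O4 and the cyclopropyl group.

Reading from the one drawing to the other, Si6-O4 forms and Si6-N1 breaks. In the same step, N1-C8 rises to a double bond and C8-O4 drops to a single bond. The silyl group thus ends at the opposite end of the chain of three atoms. Neither structure carries a formal charge. The two drawings fix which atoms are bonded at each end of the path, and they are silent on everything between those ends.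

Around the reacting atoms stand a methyl group on N1, three hydrogens on Si6 and a cyclopropyl group on C8. That three-membered ring is joined to C8 through one of its carbons and is drawn intact in both structures, and the methyl group and the hydrogens keep their places as well.

How far a bond has come means the share that it has made of its change in Wiberg bond order between the path's two ends; energies are electronic, at B3LYP-D3(BJ)/def2-SVP, in the gas phase, counted from the minimum at the reactant end of the path. This step's barrier is 13.3 kcal/mol and its reaction energy +6.3 kcal/mol. At the saddle point Si6-O4 measures 1.92 Å (bond order 0.46) and Si6-N1 measures 2.02 Å (bond order 0.47). 53%: so far, on the mean, the two forming and breaking bonds have come at the saddle point; over 162 steps of the class, computed alike, the median is 52%, and the middle eight tenths run from 48% to 54%: this step lies at the upper edge of that span, within a point of its end. These steps split at their median reaction energy, +4.6 kcal/mol: the less uphill half has its saddle points at a median of 50%, the other half at 53%: 3 points apart, the less uphill half the less far along, but step by step the tie is weak (a correlation of +0.47 between reaction energy and progress; under +0.50): in this class the two halves do not part clearly; this step is of the more uphill half. Three classes, computed alike and ordered by their median reaction energies, each with that median and, behind it, the median of how far the bonds have come at its saddle points: 69 steps of the kind a 1,3-dipolar cycloaddition of a nitrile oxide to a nitrile: -52.6 kcal/mol, 21%; 109 steps of the kind a transfer of two hydrogens from formic acid to an imine, drawn as one step: -19.2 kcal/mol, 49%; this step's own class, 162 steps: +4.6 kcal/mol, 52%. Eight of ten or more of the steps of this step's class keep within 4 points of its median; allow for as much on a next step of the class.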